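We have two molecules on the whiteboard, an azide that carries a cyanomethyl group and a five-carbon diene whose two vinyl groups hang on one methylene carbon.

`N#CC[N:6]=[N+:8]=[N-:1].C=CC[CH:2]=[CH2:9]>>C=CC[C@H:2]1[N:6](CC#N)[N:8]=[N:1][CH2:9]1`

The product as drawn is a five-membered ring of three nitrogens and two carbons, with an allyl group on one ring carbon. Two bonds form, N6-C2 and N1-C9. In the calculation the reactant end of the path is one complex in which the two partners lie side by side.

Atom by atom, the IAO charge, at B3LYP-D3(BJ)/def2-SVP, in e at the reactant end of the path, then at the transition state, then at the product end: N6 -0.29, -0.24, -0.10; N8 0.33, 0.17, -0.02; N1 -0.14, -0.14, -0.19; C2 -0.12, -0.06, -0.03; C9 -0.31, -0.29, -0.18.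

N8 is the middle nitrogen of the azide, drawn with the formal positive charge and flanked by N6 and N1, and among the labelled atoms N8 has become more negative by 0.16 e on the way to the transition state, more than any other. Most of the shift in charge on the labelled atoms comes after the transition state.

Bond by bond, the Wiberg order (IAO basis, at B3LYP-D3(BJ)/def2-SVP) at the reactant end of the path, the transition state, the product end: N6-C2 0.00, 0.29, 0.96; N1-C9 0.00, 0.40, 1.00; N6-N8 1.50, 1.40, 1.15; C2-C9 1.97, 1.54, 0.99; N8-N1 2.35, 2.07, 1.81.

N6 is the azide nitrogen that bears the cyanomethyl group, and it meets C2, the alkene carbon next to the allylic methylene. N1 is the terminal azide nitrogen, and it meets C9, the methylene end of the same vinyl group. A synchronicity of 1 would mean that the bonds that form or break (N6-C2 and N1-C9) have all gone through the same share of their change in bond order at the transition state; it is 0.87, and the bonds that only change their order are not counted in it.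

At N8 both nitrogen-nitrogen bonds of the azide end, N6-N8 on the side of the cyanomethyl group and N8-N1 on the terminal side. Reactant end of the path, transition state, product end: in that order, the sum of the Wiberg orders of the changing bonds that end at one atom: N8 (N6-N8 and N8-N1): 3.85, 3.47, 2.96, the transition state's neither the lowest nor the highest of the three by as much as 0.10.

For the azide and the vinyl group closing this ring, we get from the computation a barrier of 18.7 kcal/mol in electronic energy above the separated molecules at ωB97M-V/def2-TZVP//B3LYP-D3(BJ)/def2-SVP in the gas phase.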